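What could be seen before any calculation, and what could not? The forecaster had the two drawn molecules, the ring they give, and the list of bonds that change; it had no energy, no length and no bond order. The whole reaction is `FC(F)(F)[C:8]#[N+:5][O-:9].COC[CH:2]=[CH2:3]>>COC[C@H:2]1[C:8](C(F)(F)F)=[N:5][O:9][CH2:3]1`. To fix the names, partner A is `[O-:9][N+:5]#[C:8]C(F)(F)F`, which bears N5, C8 and O9, and partner B is `[CH2:3]=[CH:2]COC`, which bears C2 and C3. In partner A the carbon C8 carries the trifluoromethyl group and is tied to N5, which is tied to O9. In partner B the carbon C2 carries the methoxymethyl group and C3 is a methylene end. C8-C2 forms and O9-C3 forms, so the product holds a ring of five atoms.

What does one have to decide from that alone? How long the two new bonds are at the saddle point, how high the barrier is, and where on the way the saddle point lies. The forecaster reasoned that the trifluoromethyl group would lower the empty orbital of the dipole. It thought that the alkene would be an ordinary partner, so that electrons should flow from the alkene toward the dipole. To the forecaster C8 was the electrophilic end, so the carbon-carbon contact should be the tighter of the two. The mismatch between the two ends was expected to be mild, and the difference between the two lengths should be moderate. On the barrier, the forecaster argued that an activated dipole of this kind should react readily with a simple alkene. It reasoned that the chosen functional would push the value somewhat upward. On the position, the forecaster pictured long partial bonds and an alkene that would still be close to its starting shape. It expected this to go with a large release of energy as two sigma bonds are made.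

Now the geometry, which has to be known before anything else can be weighed. At the carbon end the optimised saddle point has a C8-C2 distance of 2.22 Å at the transition state. The forecast of 2.20 Å for C8-C2 came out 0.02 Å too short, which counts as a hit. What about the oxygen end? There the same structure shows an O9-C3 distance of 2.34 Å. For this second contact, the forecast of 2.42 Å for O9-C3 came out 0.08 Å too long, which counts as a hit. For scale, the ring once closed has a C8-C2 distance of 1.51 Å at the product end of the path and an O9-C3 distance of 1.45 Å. Is it a true saddle point? The frequencies show a single imaginary frequency of 376i cm-1.

A length alone does not tell how much bonding is there, and a convention is needed to say so: charges are IAO charges and bond orders are Wiberg bond orders in the IAO basis, at B3LYP-D3(BJ)/def2-SVP. On that footing the two contacts appear as C8-C2 with a bond order of 0.29 at the transition state and O9-C3 with a bond order of 0.23. The old bonds can be asked the same question; the calculation finds C2-C3 with a bond order of 1.66 and C8-N5 with a bond order of 2.08. Set against the whole change, on average the two forming bonds stand at 27% of their change in bond order. On where the saddle point lies, the blind forecast that the transition state would be early holds: the transition state is early.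

Which way does charge move between the two molecules? In the computed structure partner A has taken up 0.08 e of charge at the transition state.

How high is the climb? That question needs a starting point and a method named, and here barriers are counted from the complex of the two partners; unless something else is named they are given in electronic energy, in the gas phase, at M06-2X/def2-TZVP//B3LYP-D3(BJ)/def2-SVP. What does it cost to bend each molecule into its shape at the saddle point? In the computed split, the 18.5 kcal/mol of electronic energy to distort partner A, the 5.1 kcal/mol of electronic energy to distort partner B and the electronic interaction energy of -18.4 kcal/mol between them add up to the barrier of 5.2 kcal/mol in electronic energy above the separated molecules at B3LYP-D3(BJ)/def2-SVP in the gas phase. Where does the path end? The closed ring corresponds to a reaction energy in electronic energy between the minima at the two ends of the path at M06-2X/def2-TZVP//B3LYP-D3(BJ)/def2-SVP in the gas phase that comes to -48.0 kcal/mol. From the complex, the climb comes out as a barrier in electronic energy above the complex of the two partners at M06-2X/def2-TZVP//B3LYP-D3(BJ)/def2-SVP in the gas phase that comes to 18.2 kcal/mol. Against that value, the blind forecast of 12.0 kcal/mol for the barrier in electronic energy above the complex of the two partners at M06-2X/def2-TZVP//B3LYP-D3(BJ)/def2-SVP in the gas phase came out 6.2 kcal/mol too low.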